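One group differs between the two structures. `[O-:4][N+:5]#[C:1]C1CC1` has a cyclopropyl group on C1, and `[O-][N+]#CBr` has a bromine atom on that carbon. The partner in both is `C=C(C)CC`.

I place the group now. I read the cyclopropyl reaction: `C1CC1[C:1]#[N+:5][O-:4].CC[C:7](C)=[CH2:3]>>CC[C@@:7]1(C)[C:1](C2CC2)=[N:5][O:4][CH2:3]1`. C1 is bonded to N5, and N5 is bonded to O4. The partner has C7, which carries a methyl and an ethyl group, joined to C3, a bare methylene end. Two bonds form, C1-C7 and O4-C3. C7-C3 drops to a single bond, and C1-N5 drops from a triple to a double bond. A five-membered ring closes through C1, N5, O4, C3 and C7. The varied group stays on C1 in the product. I commit to this: the change sits directly on an atom that gains a bond.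

That gives me three questions. How high is the barrier with each group? What happens at C1-C7, the new bond on the carbon that holds the group? What happens at O4-C3, at the other end of the three-atom unit?

Barrier, then. I need the convention: energies are given in electronic energy at ωB97M-V/def2-TZVP//B3LYP-D3(BJ)/def2-SVP in the gas phase, unless something else is named, and a barrier is counted from the separated molecules. In the calculation, going from the bromo member to the cyclopropyl member raises the barrier in electronic energy above the separated molecules at ωB97M-V/def2-TZVP//B3LYP-D3(BJ)/def2-SVP in the gas phase by 4.2 kcal/mol, from 13.0 kcal/mol to 17.2 kcal/mol.

Now I look at each transition state, where the reacting atoms form a ring of five atoms. I take C1-C7 now, the bond that starts at the carbon with the group. In the optimised structures, C1-C7 at the transition state of the cyclopropyl member, 2.23 Å, is shorter than that bond at the transition state of the bromo member, 2.30 Å.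

Next is O4-C3. O4 sits two bonds away from C1, through N5. On this side of the ring, O4-C3 at the transition state of the cyclopropyl member, 2.28 Å, is shorter than that bond at the transition state of the bromo member, 2.36 Å.

How far have the two new bonds come? I fix the meaning of the measure: by bond order is meant the Wiberg bond order in the IAO basis, at B3LYP-D3(BJ)/def2-SVP. Over both forming bonds, the two members are about the same in the mean share of their change in bond order that the two forming bonds have made and the synchronicity, all at the transition state. As for the place on the path, the transition state is early in both members.

Where does each step end? Both products hold the closed ring, `CC[C@]1(C)CON=C1C1CC1` for the cyclopropyl member and `CC[C@]1(C)CON=C1Br` for the bromo member. For the energy of the whole step, the reaction energy in electronic energy between the separate, relaxed molecules of the two sides at ωB97M-V/def2-TZVP//B3LYP-D3(BJ)/def2-SVP in the gas phase for the bromo member, -57.4 kcal/mol, is lower than that for the cyclopropyl member, -47.9 kcal/mol.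

I check one more thing: the barriers from the geometry calculation itself. There, the barrier in electronic energy above the separated molecules at B3LYP-D3(BJ)/def2-SVP in the gas phase for the cyclopropyl member, 12.6 kcal/mol, is higher than that for the bromo member, 7.7 kcal/mol.

Does the O4-C3 distance at the transition state go along with the barrier here?

In this pair the lower barrier in electronic energy above the separated molecules at ωB97M-V/def2-TZVP//B3LYP-D3(BJ)/def2-SVP in the gas phase goes with the longer O4-C3 distance at the transition state.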